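In `O=[C:6]=[CH:4]F.C1COC(C[CH:3]=[O:7])O1>>O=[C:6]1[C@H:4](F)[C@@H:3](CC2OCCO2)[O:7]1`, C4 of the ketene `O=[C:6]=[CH:4]F` carries one fluorine and one hydrogen and is doubly bonded to C6. C6 carries a doubly bonded oxygen and no further substituent, so it is the central carbon of a chain of three atoms joined by two double bonds. In the aldehyde `[O:7]=[CH:3]CC1OCCO1`, C3 is the carbonyl carbon: it carries O7 by a double bond, one hydrogen and a methylene group. That methylene group links C3 to the acetal carbon of a five-membered ring, which holds two oxygens and two further methylene carbons. The acetal carbon stands two bonds away from C3, and O7 is the one oxygen of this partner that takes part in the bond changes. As drawn, from left to right, this step is a [2+2] cycloaddition of a ketene with a carbonyl compound to a beta-lactone.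

Two bonds form between the partners. C4-C3 joins the terminal carbon of the ketene to the aldehyde carbon, and C6-O7 joins the central carbon of the ketene to the aldehyde oxygen. C4-C6 drops to a single bond, and C3-O7 drops to a single bond. No atom leaves either partner, and every atom of both reactants is found again in the product `O=[C:6]1[O:7][C@H:3](CC2OCCO2)[C@H:4]1F`. This product contains a new four-membered ring that holds three carbons and one oxygen. Around this ring the sequence runs from C6 through C4 and C3 to O7 and back to C6. The oxygen on C6 remains a carbonyl oxygen, now outside the ring. The fluorine remains on C4, which is now a ring carbon bonded to C6, to C3, to the fluorine and to one hydrogen. C3 is now bonded to C4, to O7, to one hydrogen and to the methylene group, and the acetal ring at the end of that side chain is drawn the same on both sides of the arrow. The product is drawn with a defined configuration at both C4 and C3.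

Energies are electronic, at B3LYP-D3(BJ)/def2-SVP in the gas phase, counted from the complex of the two partners; how far a bond has come means the share made of its change in Wiberg bond order between the path's two ends. 13.3 kcal/mol up to the saddle point, -38.9 kcal/mol from end to end of the path. The saddle point in numbers: C4-C3 2.46 Å (bond order 0.23) and C6-O7 1.74 Å (bond order 0.47). The 342 steps of its class, computed alike, have a median of 34% for how far the two forming bonds have come at the saddle point, and eight of ten lie between 29% and 41%; here it is 34% on the mean: this step lies inside that span. Up to a reaction energy of -30.7 kcal/mol, their median, these steps make up the more downhill half, with saddle points at a median of 32%; the other half at 36%: 4 points apart, the more downhill half the less far along, but step by step the tie is weak (a correlation of +0.33 between reaction energy and progress; under +0.50): in this class the two halves do not part clearly; this step is of the more downhill half. Taken class by class, 87 classes computed alike: the classes' saddle points lie at a median of 27% in the third with the most downhill median reaction energies (-107.9 kcal/mol to -31.5 kcal/mol), 39% in the middle third, 51% in the third at the uphill end (-9.5 kcal/mol to +39.7 kcal/mol); this step's class, at -30.7 kcal/mol, belongs to the middle third; for related steps textbooks know this direction, the more downhill the earlier the saddle point, as the Hammond postulate. Eight of ten or more of the steps of this step's class keep within 7 points of its median; allow for as much on a next step of the class.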